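Look first at what sits on the four-membered ring of `COC(=O)c1ccc([C@@:3]2(C)[CH2:7][C:5](=O)[O:6]2)cc1`. C3 carries a methyl group and a benzene ring, and that benzene ring has a methyl ester at its para position. The ester group is attached directly to none of the four ring atoms. Next to C3 stands C7, a plain methylene with no substituent. C7 is joined to C5, the carbonyl carbon, and C5 is joined to the ring oxygen O6, which closes back onto C3. C3 carries no hydrogen, and O6 stands between that carbon and the carbonyl carbon.

The ring has four bonds, and it can come apart in two ways, each breaking one pair of opposite bonds. The first way is `COC(=O)c1ccc([C@@:3]2(C)[CH2:7][C:5](=O)[O:6]2)cc1>>COC(=O)c1ccc([C:3](C)=[O:6])cc1.O=[C:5]=[CH2:7]`. On this loss of a ketene path, C7-C3 and O6-C5 break: C3 keeps O6 as the ketone carbon of `COC(=O)c1ccc(C(C)=O)cc1`, and C5 and C7 leave together as `C=C=O`. The second way is `COC(=O)c1ccc([C@:3]2(C)[CH2:7][C:5](=O)[O:6]2)cc1>>COC(=O)c1ccc([C:3](C)=[CH2:7])cc1.O=[C:5]=[O:6]`. It is drawn from the mirror image of the reactant shown for the first way, but either enantiomer can take either path. On this loss of carbon dioxide path, C7-C5 and C3-O6 break: C3 keeps C7 in the alkene `C=C(C)c1ccc(C(=O)OC)cc1`, and C5 leaves with O6 as `O=C=O`. Each path gives one small molecule and a methyl benzoate bearing a new group at the para position.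

The forecaster reasoned that carbon dioxide was a very stable molecule and that a ketene was a far less stable one. It expected each barrier to go with the stability of the lost fragment. The forecaster thought that the methyl group and the benzene ring on C3 would help C3-O6 to break. It reasoned that the bare methylene at C7 would get no such help on the ketene path. The forecaster expected that the loss of carbon dioxide path would have the lower barrier. It also guessed a size for the gap between the two.

What follows is electronic energy at ωB97M-V/def2-TZVP on geometries from B3LYP-D3(BJ)/def2-SVP in the gas phase wherever nothing else is named, with each barrier counted from the reactant at its lowest located minimum. The blind forecast that the loss of carbon dioxide path would have the lower barrier holds: the barrier in electronic energy above the reactant at its lowest located minimum at ωB97M-V/def2-TZVP//B3LYP-D3(BJ)/def2-SVP in the gas phase on the loss of carbon dioxide path, 38.5 kcal/mol, is lower than that on the loss of a ketene path, 54.7 kcal/mol. On the size of the gap, the blind forecast of 12.0 kcal/mol for the gap by which the loss of carbon dioxide path would lie below the other, both barriers taken in electronic energy above the reactant at its lowest located minimum at ωB97M-V/def2-TZVP//B3LYP-D3(BJ)/def2-SVP in the gas phase, came out 4.2 kcal/mol too small.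

The loss of carbon dioxide path is favoured over the loss of a ketene path, of the paths computed. Put as one number, the barrier in electronic energy above the reactant at its lowest located minimum at ωB97M-V/def2-TZVP//B3LYP-D3(BJ)/def2-SVP in the gas phase of the loss of carbon dioxide path lies 16.2 kcal/mol below that of the loss of a ketene path. For comparison, the barrier in electronic energy above the reactant at its lowest located minimum at B3LYP-D3(BJ)/def2-SVP in the gas phase on the loss of carbon dioxide path, 32.5 kcal/mol, is lower than that on the loss of a ketene path, 47.6 kcal/mol. Setting the separated products against the starting ring, the reaction energy in electronic energy between the separate, relaxed molecules of the two sides at ωB97M-V/def2-TZVP//B3LYP-D3(BJ)/def2-SVP in the gas phase on the loss of a ketene path, 27.2 kcal/mol, is higher than that on the loss of carbon dioxide path, -7.1 kcal/mol.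

Now to the transition states themselves, and to how far each pair of ring bonds has gone. Charges are IAO charges and bond orders are Wiberg bond orders in the IAO basis, at B3LYP-D3(BJ)/def2-SVP. The transition state is central in both paths. Take the ketene path and its two breaking bonds. C7-C3 has made 71% of its change in bond order at the transition state of the loss of a ketene path, and O6-C5 has made 42% of its change in bond order. C7-C3 is further along than O6-C5 at the transition state of the loss of a ketene path. The other path has its own pair of breaking bonds. C3-O6 has made 83% of its change in bond order at the transition state of the loss of carbon dioxide path, and C7-C5 has made 33% of its change in bond order. At the transition state of the loss of carbon dioxide path, C3-O6 is further along than C7-C5.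

What remains is the charge on the ring atoms, taken one at a time across the two paths. Start at the methylene carbon: the charge on C7 at the transition state of the loss of a ketene path, -0.45 e, is more negative than that at the transition state of the loss of carbon dioxide path, -0.37 e. At the ring oxygen, the charge on O6 at the transition state of the loss of a ketene path, -0.38 e, is more positive than that at the transition state of the loss of carbon dioxide path, -0.55 e. The carbonyl carbon is next, and the charge on C5 at the transition state of the loss of carbon dioxide path, 0.56 e, is more positive than that at the transition state of the loss of a ketene path, 0.46 e. That leaves the carbon bearing the methyl group and the benzene ring, where the charge on C3 at the transition state of the loss of carbon dioxide path, 0.24 e, is more negative than that at the transition state of the loss of a ketene path, 0.35 e.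

And the charge on C3 at the transition state: does it go along with the barrier?

In this pair the lower barrier in electronic energy above the reactant at its lowest located minimum at ωB97M-V/def2-TZVP//B3LYP-D3(BJ)/def2-SVP in the gas phase goes with the less positive charge on C3 at the transition state.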